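Question: for the loss of methane from the N-ethyl group of `[H]/N=C(/C)N(C)CC`, what did a forecast made from the structures alone say about the transition state, and what does the calculation give?

The forecaster could see the drawn structures, the list of bonds that change, and the level and medium of the calculation. It could see no energy, no length and no bond order. The labelled reaction is `[H]/N=C(/C)[N:2](C)[CH2:3][CH3:8]>>[H]/N=C(C)\[N+:2](C)=[C-:3]\[H].[CH4:8]`. In the reactant, C3 carries the nitrogen N2, the hydrogen H3, a further hydrogen and the methyl carbon C8. In the products, the former H3 sits on C8 as methane, `[CH4:8]`, and the fragment `[H]/[C-:3]=[N+:2](C)/C(C)=N\[H]` keeps C3 bonded to N2 and to one hydrogen. Thus C3-H3 breaks, C3-C8 breaks, and C8-H3 forms. C3, H3 and C8 make up a ring of three atoms at the transition state. As drawn, N2 bears a positive formal charge in the product and C3 a negative one, and C3-N2 rises to a double bond.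

The forecaster pictured the step as the reverse of the insertion of a carbene into a carbon-hydrogen bond. It reasoned that the insertion should release a great deal of energy over a small barrier of its own. The forecaster concluded that the barrier of the backward direction should contain the whole energy cost of the reaction plus that small remainder. It thought that the lone pair on N2 would stabilise the carbene carbon as the two bonds break, so that the barrier should lie below that for a carbene lacking such help. The forecaster argued that so costly a step should have a transition state like its products, and it therefore expected a late one. For the moving hydrogen, the forecaster expected a bridging position close to symmetric, with C3-H3 stretched a good way and with C8-H3 expected only slightly longer than that.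

Now the calculation, starting with the geometry of the three-membered ring. The saddle point has lengths of 1.44 Å for C8-H3 and 1.21 Å for C3-H3 and 2.29 Å for C3-C8 at the transition state. For reference, the two bonds to H3 start and end as C3-H3 at 1.10 Å at the reactant end of the path and C8-H3 at 1.10 Å at the product end of the path. On the two bonds to the hydrogen, C8-H3 at the transition state, 1.44 Å, is longer than C3-H3, 1.21 Å. The carbon-carbon bond begins as C3-C8 at 1.53 Å at the reactant end of the path. The vibration that carries the molecule across the saddle point has a single imaginary frequency of 1208i cm-1, and of the stretching of the three forming and breaking bonds in the imaginary mode, C8-H3 makes up 80%.

How far have the bonds changed at this point? A word on the scheme: the charges are IAO charges and the bond orders are of Wiberg's kind, in the IAO basis, at B3LYP-D3(BJ)/def2-SVP. The calculation gives C3-H3 with a bond order of 0.63 at the transition state and C3-C8 with a bond order of 0.54, alongside C8-H3 with a bond order of 0.32. The bond to nitrogen appears as C3-N2 with a bond order of 1.29. As a measure over the ring, on average the three forming and breaking bonds stand at 38% of their change in bond order. For the hydrogen transfer itself, at the transition state, C3-H3 and C8-H3 are about equally far along. The calculation also finds a synchronicity of 0.87 at the transition state, and along the path the bonds change in one stage.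

The charges tell where the electrons sit. The calculation gives C3 with a charge of -0.27 e at the transition state and C8 with a charge of -0.51 e, with H3 with a charge of 0.19 e.

Next the energies, for which a convention is needed: the level is ωB97M-V/def2-TZVP//B3LYP-D3(BJ)/def2-SVP in the gas phase and the energies are given in electronic energy, unless something else is named; a barrier is counted from the minimum at the reactant end of the path. The calculation gives a reaction energy of 55.2 kcal/mol in electronic energy between the minima at the two ends of the path at ωB97M-V/def2-TZVP//B3LYP-D3(BJ)/def2-SVP in the gas phase. The climb to the saddle point comes out as a barrier of 83.5 kcal/mol in electronic energy above the minimum at the reactant end of the path at ωB97M-V/def2-TZVP//B3LYP-D3(BJ)/def2-SVP in the gas phase.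

The verdicts follow item by item. On the height of the barrier: the blind forecast of 72.0 kcal/mol for the barrier in electronic energy above the minimum at the reactant end of the path at ωB97M-V/def2-TZVP//B3LYP-D3(BJ)/def2-SVP in the gas phase came out 11.5 kcal/mol too low. On the position of the transition state: the blind forecast that the transition state would be late does not hold: this is an early transition state. On the forming bond: the blind forecast of 1.42 Å for C8-H3 at the transition state came out 0.02 Å too short, which counts as a hit. On the breaking bond to hydrogen: the forecast of 1.38 Å for C3-H3 came out 0.17 Å too long.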